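How far along its path does the saddle point of the step `FC(F)(F)c1cccc(S[C:7]([O:4][CH2:6][CH:5]=[CH2:2])=[S:3])c1>>FC(F)(F)c1cccc(S[C:7](=[O:4])[S:3][CH2:2][CH:5]=[CH2:6])c1` lie, and where does that stand among the steps of its class?

S3-C2 has to be made and O4-C6 has to be broken. As drawn, from left to right, this step is a concerted [3,3] rearrangement of an O-allylic thiono compound to the S-allylic thiolo compound.

On the left side, the reactant is built around C7, a carbon with three neighbours: S3 by a double bond, O4 by a single bond, and an unlabelled sulfur by a single bond. That unlabelled sulfur joins C7 to a benzene ring of six carbons. The ring bears a trifluoromethyl group, meta to the sulfur. O4 carries the allyl chain, which runs from C6, a methylene bonded to O4, through C5, a carbon with one hydrogen, to C2, a terminal methylene joined to C5 by a double bond. None of the three chain carbons bears a substituent. S3-C2 joins the doubly bonded sulfur of the reactant to the terminal methylene of the chain, and O4-C6 is the single bond that holds the chain to oxygen.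

On the right side, the product holds the same atoms in a new connection. C7 has the same three neighbours, but O4 is now the doubly bonded atom, and S3 is singly bonded to C7 and also bonded to C2. The chain now hangs from its other end: C2 is the methylene bonded to sulfur, and C6 is the terminal methylene. C7-O4 rises to a double bond, and S3-C7 drops to a single bond. Along the chain, C6-C5 rises to a double bond, and C5-C2 drops to a single bond. The benzene ring, the trifluoromethyl group and the unlabelled sulfur are drawn alike on both sides.

The reacting atoms are S3, C7, O4, C6, C5 and C2. At the saddle point they form a ring of six atoms, and its shape is a boat.

Counted from the minimum at the reactant end of the path, the energies are electronic, at B3LYP-D3(BJ)/def2-SVP in the gas phase; how far a bond has come is measured by the share made of its change in Wiberg bond order from end to end of the path. The step has a barrier of 23.4 kcal/mol and a reaction energy of -13.2 kcal/mol. The saddle point has S3-C2 at 2.66 Å (bond order 0.26) and O4-C6 at 1.90 Å (bond order 0.42). 40%: so far, on the mean, the two forming and breaking bonds have come at the saddle point; over 205 steps of the class, computed alike, the median is 42%, and the middle eight tenths run from 40% to 44%: this step lies at the lower edge of that span, within a point of its end. Halved at the median of their reaction energies, -11.7 kcal/mol, these steps show a median of 41% at the saddle points of the more downhill half and of 43% in the other half: 2 points apart, the more downhill half the less far along, but step by step the tie is weak (a correlation of +0.47 between reaction energy and progress; under +0.50): in this class the two halves do not part clearly; this step is of the more downhill half. Three classes, computed alike and ordered by their median reaction energies, each with that median and, behind it, the median of how far the bonds have come at its saddle points: a 1,3-dipolar cycloaddition of a nitrile ylide to an imine, 35 steps: -56.2 kcal/mol, 26%; this step's class, 205 steps: -11.7 kcal/mol, 42%; a retro-Diels-Alder loss of an alkyne from a 7-oxanorbornadiene to a furan, 224 steps: +11.2 kcal/mol, 60%. In 0 of every 100 steps of this step's class the bond that stands in S3-C2's place is further along at the saddle point than the one in O4-C6's, in 77 the other way round; in 23 the two are level or no call can be made; in this step O4-C6 is the further along. In this step's class the bonds have come within 2 points of the class's median in eight of ten or more of the steps: so much to allow for on a next step of the class.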